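Eight groups are swapped in at one position of a four-membered ring ketone: which quantity of these molecules changes along with the barrier to opening the ring?

What has to be known first is the reaction itself, and the methoxy member can stand for all eight: `CO[C:1]1=[CH:9][C@@H:7](OC)[C:2]1=O>>CO[C:1](/[CH:9]=[CH:7]/OC)=[C:2]=O`. The reactant `CO[C:1]1=[CH:9][C@@H:7](OC)[C:2]1=O` is drawn with a four-membered ring. In that ring C2 carries the carbonyl oxygen, C1 and C9 share the double bond, and C7 bears a methoxy group. The product `CO/[CH:7]=[CH:9]/[C:1](=[C:2]=O)OC` is drawn as an open chain: C2 is a ketene carbon, and C9 and C7 share a double bond, with the methoxy group on C7. Reading one drawing against the other gives the list of changes. C2-C7 breaks, and one bond breaks while none forms. C2-C1 rises to a double bond, C9-C7 rises to a double bond, and C1-C9 drops to a single bond. Every member runs through this same set of changes at the same four ring atoms.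

What, then, differs from member to member? Only the group on C1, and C1 is bonded directly to C2, an atom of the bond that breaks. The methoxy group on C7 stands in every member. Sorted by the atom that joins the group to the ring, the drawings give three sets. Oxygen joins it in the methoxy member and in the ethoxy member `CCOC1=C[C@H](OC)C1=O`. A halogen joins it in the bromo member `CO[C@H]1C=C(Br)C1=O` and the chloro member `CO[C@H]1C=C(Cl)C1=O`. Carbon joins it in the remaining four, and these four are unlike each other: in the oxazol-2-yl member `CO[C@H]1C=C(c2ncco2)C1=O` and the 2-pyridyl member `CO[C@@H]1C=C(c2ccccn2)C1=O` that carbon belongs to a ring and stands next to a ring nitrogen, in the dimethylcarbamoyl member `CO[C@H]1C=C(C(=O)N(C)C)C1=O` it is a carbonyl carbon, and in the cyclopropyl member `CO[C@H]1C=C(C2CC2)C1=O` it belongs to a three-membered ring.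

Does this sorting say anything about the barrier? A drawing cannot say how high any barrier is, and it cannot give a charge. One quantity to ask about is the charge on C1, the atom that bears the group, in each reactant. A charge needs a definition before it can be compared: the bond orders are of Wiberg's kind, in the IAO basis and the charges are IAO charges, at B3LYP-D3(BJ)/def2-SVP. The optimised reactants give C1 with a charge of 0.14 e at the reactant end of the path for the methoxy member, C1 with a charge of -0.07 e at the reactant end of the path for the oxazol-2-yl member and C1 with a charge of -0.11 e at the reactant end of the path for the dimethylcarbamoyl member. Next stand C1 with a charge of -0.05 e at the reactant end of the path for the 2-pyridyl member, C1 with a charge of -0.14 e at the reactant end of the path for the bromo member and C1 with a charge of -0.03 e at the reactant end of the path for the cyclopropyl member. Beside these are C1 with a charge of -0.08 e at the reactant end of the path for the chloro member and C1 with a charge of 0.14 e at the reactant end of the path for the ethoxy member.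

Does a line through these eight values carry any weight against the barriers? Energies need their convention before that can be answered: unless something else is named, an energy here is an electronic energy at ωB97M-V/def2-TZVP on geometries from B3LYP-D3(BJ)/def2-SVP in the gas phase, and a barrier is counted from the reactant at its lowest located minimum. Across the series the barrier in electronic energy above the reactant at its lowest located minimum at ωB97M-V/def2-TZVP//B3LYP-D3(BJ)/def2-SVP in the gas phase goes up as the charge on C1 at the reactant end of the path goes up. A direction alone leaves the sceptic asking for the slope and the scatter. A line through the 8 members gives the barrier in electronic energy above the reactant at its lowest located minimum at ωB97M-V/def2-TZVP//B3LYP-D3(BJ)/def2-SVP in the gas phase a slope of 18.8 kcal/mol per e against the charge on C1 at the reactant end of the path, with r squared 0.71 and a scatter of 1.2 kcal/mol. Can the line stand a test? Take one member out, draw the line through the others and ask it for that member's barrier. A line against the charge on C1 at the reactant end of the path that was fitted without the ethoxy member puts the barrier in electronic energy above the reactant at its lowest located minimum at ωB97M-V/def2-TZVP//B3LYP-D3(BJ)/def2-SVP in the gas phase of that member at 29.9 kcal/mol, which came out 0.3 kcal/mol too high.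

Now the computed barriers themselves. The lowest barriers in electronic energy above the reactant at its lowest located minimum at ωB97M-V/def2-TZVP//B3LYP-D3(BJ)/def2-SVP in the gas phase in the series are about the same: 23.5 kcal/mol for the dimethylcarbamoyl member and 24.1 kcal/mol for the oxazol-2-yl member. Next comes a 25.3 kcal/mol barrier in electronic energy above the reactant at its lowest located minimum at ωB97M-V/def2-TZVP//B3LYP-D3(BJ)/def2-SVP in the gas phase for the 2-pyridyl member. The barrier in electronic energy above the reactant at its lowest located minimum at ωB97M-V/def2-TZVP//B3LYP-D3(BJ)/def2-SVP in the gas phase for the bromo member, 26.3 kcal/mol, and that for the cyclopropyl member, 26.6 kcal/mol, are about the same. After that stands a 27.2 kcal/mol barrier in electronic energy above the reactant at its lowest located minimum at ωB97M-V/def2-TZVP//B3LYP-D3(BJ)/def2-SVP in the gas phase for the chloro member. The highest barriers in electronic energy above the reactant at its lowest located minimum at ωB97M-V/def2-TZVP//B3LYP-D3(BJ)/def2-SVP in the gas phase in the series are about the same: 30.3 kcal/mol for the methoxy member and 29.6 kcal/mol for the ethoxy member. Across the eight, the calculation gives a range of 6.8 kcal/mol between the lowest and the highest value of the barrier in electronic energy above the reactant at its lowest located minimum at ωB97M-V/def2-TZVP//B3LYP-D3(BJ)/def2-SVP in the gas phase in the series.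

Up to now the charges have come from the reactant end. What does C2-C7 measure at each transition state? The calculation has C2-C7 measuring 2.18 Å at the transition state of the methoxy member, C2-C7 measuring 2.06 Å at the transition state of the oxazol-2-yl member and C2-C7 measuring 2.03 Å at the transition state of the dimethylcarbamoyl member. Then come C2-C7 measuring 2.07 Å at the transition state of the 2-pyridyl member, C2-C7 measuring 2.11 Å at the transition state of the bromo member and C2-C7 measuring 2.10 Å at the transition state of the cyclopropyl member. Beside these are C2-C7 measuring 2.12 Å at the transition state of the chloro member and C2-C7 measuring 2.19 Å at the transition state of the ethoxy member. Does that distance go along with the barrier here?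

Among the eight members, in every pair that differs in both, the lower barrier in electronic energy above the reactant at its lowest located minimum at ωB97M-V/def2-TZVP//B3LYP-D3(BJ)/def2-SVP in the gas phase goes with the shorter C2-C7 distance at the transition state; in two further pairs the barrier differs though that distance does not.

The position of the saddle point on the path is the next thing to pin down. For the oxygen-bound pair, the transition state of the methoxy member is late, and the transition state of the ethoxy member is late. How far has the breaking bond come in bond order for that pair? C2-C7 stands at 61% of its change in bond order at the transition state of the methoxy member, and C2-C7 stands at 62% of its change in bond order at the transition state of the ethoxy member. Among the carbon-bound set, the transition state of the dimethylcarbamoyl member is central, and C2-C7 stands at 53% of its change in bond order at the transition state of the dimethylcarbamoyl member.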